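How high is the barrier of the step `CC[CH:1]=[N+:6]=[N-:9].COC(OC)[C:4]#[C:7]C>>CC[C@H:1]1[N:6]=[N:9][C:7](C)=[C:4]1C(OC)OC` at each level of theory, and how far does the number differ from level to level?

Two bonds have to be made, C1-C4 and N9-C7, and the drawing shows no bond that breaks outright. Between reactant and product, C1-N6 drops to a single bond. The triple bond C4-C7 becomes a double bond in the product. The formal charges on N6 and N9 are gone in the product. C1 carries the ethyl group and a hydrogen, C7 carries the methyl group, and C4 carries the dimethoxymethyl group. In the drawn product, C1, N6, N9, C7 and C4 make up a ring of five atoms. As drawn, from left to right, this step is a 1,3-dipolar cycloaddition of a diazo compound to an alkyne. At the saddle point, the reacting atoms form a ring of five atoms.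

The saddle point and the minima on both sides were optimised at B3LYP-D3(BJ)/def2-SVP in gas phase, which makes this the geometry's own level. Every other level here is a single point on those structures. Unless the sentence names something else, read every energy as electronic energy at B3LYP-D3(BJ)/def2-SVP in the gas phase and every barrier as measured from the separated molecules. What do the barrier and the reaction energy come to at the geometry's own level, and what do they come to at the others, taken one functional and one basis set after another?

The calculation finds an 8.4 kcal/mol barrier at B3LYP-D3(BJ)/def2-SVP in the gas phase, in electronic energy, above the separated molecules. For the whole step there is a -59.8 kcal/mol reaction energy at B3LYP-D3(BJ)/def2-SVP in the gas phase, in electronic energy, between the separate, relaxed molecules of the two sides.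

The series of single points opens with B3LYP/def2-SVP, on the same basis set. Here the step has a 17.0 kcal/mol barrier at B3LYP/def2-SVP//B3LYP-D3(BJ)/def2-SVP in the gas phase, in electronic energy, above the separated molecules. Its overall energy change comes out as a -50.5 kcal/mol reaction energy at B3LYP/def2-SVP//B3LYP-D3(BJ)/def2-SVP in the gas phase, in electronic energy, between the separate, relaxed molecules of the two sides. Set against the geometry's own level, in electronic energy in the gas phase, the change from B3LYP-D3(BJ)/def2-SVP to B3LYP/def2-SVP//B3LYP-D3(BJ)/def2-SVP raises the barrier, counted from the separated molecules, by 8.6 kcal/mol.

What does a change of basis set give? The next level is B3LYP-D3(BJ)/def2-TZVP, with the functional of the geometry's own level. On those geometries the step has an 11.7 kcal/mol barrier at B3LYP-D3(BJ)/def2-TZVP//B3LYP-D3(BJ)/def2-SVP in the gas phase, in electronic energy, above the separated molecules. For the whole step there is a -53.0 kcal/mol reaction energy at B3LYP-D3(BJ)/def2-TZVP//B3LYP-D3(BJ)/def2-SVP in the gas phase, in electronic energy, between the separate, relaxed molecules of the two sides. Against the starting level, in electronic energy in the gas phase, the change from B3LYP-D3(BJ)/def2-SVP to B3LYP-D3(BJ)/def2-TZVP//B3LYP-D3(BJ)/def2-SVP raises the barrier, counted from the separated molecules, by 3.3 kcal/mol.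

And a change of functional on that basis set? The remaining level is PBE0-D3(BJ)/def2-TZVP. The step shows a 10.9 kcal/mol barrier at PBE0-D3(BJ)/def2-TZVP//B3LYP-D3(BJ)/def2-SVP in the gas phase, in electronic energy, above the separated molecules. Its overall energy change stands at a -63.0 kcal/mol reaction energy at PBE0-D3(BJ)/def2-TZVP//B3LYP-D3(BJ)/def2-SVP in the gas phase, in electronic energy, between the separate, relaxed molecules of the two sides. Against the starting level, in electronic energy in the gas phase, the change from B3LYP-D3(BJ)/def2-SVP to PBE0-D3(BJ)/def2-TZVP//B3LYP-D3(BJ)/def2-SVP raises the barrier, counted from the separated molecules, by 2.5 kcal/mol.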